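`N#Cc1ccc([N:9]=[N+:2]=[N-:8])cc1.C[C:1]#[C:7]C(F)F`

Bonds to make: N9-C1 and N8-C7, both new, as drawn in `N#Cc1ccc([N:9]=[N+:2]=[N-:8])cc1.C[C:1]#[C:7]C(F)F>>C[c:1]1[n:9](-c2ccc(C#N)cc2)[n:2][n:8][c:7]1C(F)F`. Nothing is drawn as breaking; what alters on the way is the bonding inside each of the two molecules. On the left, N9 carries the aryl ring with the cyano group para to it. N9 is bonded to N2, and N2 to the terminal N8, with a formal plus on N2 and a formal minus on N8. In the other molecule, C1 and C7 are the two ends of the triple bond; C1 carries the methyl group and C7 the difluoromethyl group. The drawing joins N9 to the methyl-bearing carbon and N8 to the carbon with the difluoromethyl group. In the product, C1, N9, N2, N8 and C7 make up a five-membered ring, with the aryl ring still on N9 and the formal charges gone. C1-C7, N9-N2 and N2-N8 stay on as bonds of that ring.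

The step drawn here, read from left to right, is a 1,3-dipolar cycloaddition of an azide to an alkyne.

At the saddle point between the two ends, the reacting atoms form a ring of five atoms. That saddle point and the minima on both sides were optimised at B3LYP-D3(BJ)/def2-SVP. Two other levels, M06-2X/def2-TZVP and PBE0-D3(BJ)/def2-SVP, enter as single points on those geometries. Convention for everything below: here the level is B3LYP-D3(BJ)/def2-SVP in the gas phase, energies are told in electronic energy and a barrier is measured from the complex of the two partners, save where something else is named.

What is open now? How far does the barrier of this saddle point shift on going to each of the other two levels? What height does each level give? And what reaction energy goes with each?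

Shifts come first in these notes, with the heights behind them. Set against B3LYP-D3(BJ)/def2-SVP, M06-2X/def2-TZVP//B3LYP-D3(BJ)/def2-SVP raises the barrier, counted from the complex of the two partners, by 5.7 kcal/mol; both barriers are in electronic energy in the gas phase. For the second single-point level, set against B3LYP-D3(BJ)/def2-SVP, PBE0-D3(BJ)/def2-SVP//B3LYP-D3(BJ)/def2-SVP moves the barrier, counted from the complex of the two partners, by 0.6 kcal/mol: the two values count as about the same; both barriers are in electronic energy in the gas phase.

Now the heights of the saddle point, in the same order of levels. On the geometries optimised at B3LYP-D3(BJ)/def2-SVP, the saddle point's and those of the minima on both sides, the barrier in electronic energy above the complex of the two partners in the gas phase comes to 22.2 kcal/mol at B3LYP-D3(BJ)/def2-SVP, 27.9 kcal/mol at M06-2X/def2-TZVP and 21.6 kcal/mol at PBE0-D3(BJ)/def2-SVP.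

Last, the two ends of the path, again in that order of levels. For the step as drawn, the calculation has a reaction energy of -63.0 kcal/mol between the minima at the two ends of the path, in electronic energy at B3LYP-D3(BJ)/def2-SVP in the gas phase. Next comes a reaction energy of -62.8 kcal/mol between the minima at the two ends of the path, in electronic energy at M06-2X/def2-TZVP//B3LYP-D3(BJ)/def2-SVP in the gas phase. Then comes a reaction energy of -72.3 kcal/mol between the minima at the two ends of the path, in electronic energy at PBE0-D3(BJ)/def2-SVP//B3LYP-D3(BJ)/def2-SVP in the gas phase.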